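Which bonds have to be made and broken in `C=CC[N+:3](=[CH2:7])[O-:5].CO/[CH:8]=[CH:9]/C>>C=CC[N:3]1[CH2:7][C@H:8](OC)[C@@H:9](C)[O:5]1`, and what barrier does the calculation give for the step?

As drawn, from left to right, this step is a 1,3-dipolar cycloaddition of a nitrone to an alkene.

The bonds to be made are C7-C8 and O5-C9. The bonds that give up their double character are C7-N3, which drops to a single bond, and C8-C9, which drops to a single bond. The nitrone `C=CC[N+:3](=[CH2:7])[O-:5]` has a formal positive charge on N3 and a formal negative charge on O5, and N3 also bears the methylene carbon C7 and an allyl group. The alkene `C/[CH:9]=[CH:8]/OC` carries a methoxy group on C8 and a methyl group on C9, drawn trans to each other, and each of these two carbons bears one hydrogen. The methylene carbon C7 bonds to the methoxy-bearing C8, and O5 bonds to the methyl-bearing C9. The product `C=CC[N:3]1[CH2:7][C@H:8](OC)[C@@H:9](C)[O:5]1` has a five-membered ring of N3, C7, C8, C9 and O5, carries no formal charges, and has C8 and C9 as stereocentres. At the saddle point the reacting atoms form a ring of five atoms, in the exo arrangement. Endo and exo go by the alkene's methyl group here, and not by its ether group.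

All barriers rest on electronic energies from B3LYP-D3(BJ)/def2-SVP; every barrier is taken from the separated molecules; the geometries are those optimised in the gas phase, and a solvent model enters by single-point energies on them. For this step the calculation gives a barrier of 9.2 kcal/mol in the gas phase and of 12.2 kcal/mol in a conductor-like polarizable continuum model of acetonitrile; that makes a shift of +3.0 kcal/mol. Among the steps counted for the class, 489 in all, the shift of the barrier has +3.0 kcal/mol as its median and +1.6 kcal/mol to +4.4 kcal/mol as the span of eight in ten; this step, itself counted, lies within that span. For a further step that belongs to this class, the barrier in the conductor-like model of acetonitrile is estimated as the one in the gas phase plus 3.0 kcal/mol, in most cases within 1.4 kcal/mol, the span's greatest distance from the median; the margin tells how well the one medium's barrier can stand in for the other's, nothing on the continuum model's accuracy. Put to this step, the rule gives 9.2 kcal/mol plus 3.0 kcal/mol, or 12.2 kcal/mol: to the tenth the barrier computed in the conductor-like model of acetonitrile; the barrier in the gas phase, left as it is, lies 3.0 kcal/mol from the value computed in the conductor-like model of acetonitrile.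

How often such an estimate holds was counted on some computed cases of the class; for further cases it may hold less often.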